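One bond to hydrogen has to be made and one has to be broken in `O=C(C(F)(F)F)[C@H:4]1C[CH:2]=[CH:8][CH:9]=[CH:6]1>>O=C(C(F)(F)F)[C:4]1=[CH:6][CH:9]=[CH:8][CH2:2]C1`. H4-C2 forms. H4-C4 breaks. The step drawn here, read from left to right, is a [1,5]-sigmatropic hydrogen shift.

Reactant and product each contain a six-membered carbon ring with one ketone substituent, and the ketone carbonyl carries a trifluoromethyl group on its other side. H4 starts on C4, the ring carbon that also bears the carbonyl carbon of that ketone, and it ends on C2. In the reactant, C4 has three carbon neighbours: the carbonyl carbon, C6 and an unlabelled ring methylene group. That same methylene group is bonded to C2, in reactant and product alike. Going the other way round the ring, C4, C6, C9, C8 and C2 make up a chain of five carbons, and all the remaining bonding changes of the step lie along this chain. As drawn, C4-C6 rises to a double bond and C9-C8 rises to a double bond, while C6-C9 drops to a single bond and C8-C2 drops to a single bond. Each structure has two carbon-carbon double bonds in the ring, joined through one single bond.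

The substitution at the reacting atoms can be read off directly. C6, C9 and C8 each carry one hydrogen in both structures. C2 carries one hydrogen in the reactant and two in the product, the former H4 among them. H4 is the one hydrogen on C4 in the reactant, and C4 carries none in the product. The carbonyl carbon stays bonded to C4 throughout. In the reactant C4 is a saturated stereocentre; in the product C4 is a double-bonded ring carbon with the carbonyl group directly on it, and the molecule has no stereocentre.

The drawn structures establish which bonds change and which groups stand at the reacting atoms. How far those changes have gone at the saddle point is a question for the calculation, which traced the path down to both ends.

At B3LYP-D3(BJ)/def2-SVP in the gas phase: electronic energies, counted from the minimum at the reactant end of the path; a bond's progress is the share made of its change in Wiberg bond order between the path's two ends. 37.2 kcal/mol is the barrier, -8.0 kcal/mol the reaction energy. At the saddle point H4-C2 measures 1.54 Å (bond order 0.41) and H4-C4 measures 1.50 Å (bond order 0.43). There the two forming and breaking bonds have come 48% of their way on the mean; in its class, 508 steps computed alike, the median is 49% and eight of ten lie between 47% and 51%: this step lies at the lower edge of that span, within a point of its end. Cut in two at their median reaction energy, -3.4 kcal/mol, these steps stand so: the half with the lower reaction energies has its saddle points at a median of 49%, the other half at 50%: within a point of each other: in this class the two halves do not part; this step is of the half with the lower reaction energies. Its class beside two others computed alike, in the order of their median reaction energies; each gives that median and the median of how far the bonds have come at the saddle points: 165 steps of the kind a Curtius rearrangement: -47.7 kcal/mol, 35%; 90 steps of the kind a Wolff rearrangement: -23.2 kcal/mol, 40%; this step's own class, 508 steps: -3.4 kcal/mol, 49%. Within 2 points of the median of this step's class: there lie eight of ten or more of its steps, and so much a next step of the class has to allow for. At the more reliable ωB97M-V/def2-TZVP the median reaction energy for the Curtius rearrangement would be about -56 kcal/mol in place of -47.7 kcal/mol. At ωB97M-V/def2-TZVP the median reaction energy for the Wolff rearrangement would be about -33 kcal/mol in place of -23.2 kcal/mol.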